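I start at the reactant end of the path, with every bond still as drawn. The reaction as drawn is `CC/[CH:3]=[N+:7](/C)[O-:9].CN(C)[C:1]#[C:4]C>>CC[C@H:3]1[N:7](C)[O:9][C:1](N(C)C)=[C:4]1C`. I take it apart, atom by atom. One partner is `CC/[CH:3]=[N+:7](/C)[O-:9]`. C3 carries an ethyl group and one hydrogen, and a double bond joins it to N7. N7 bears a methyl group and the formal plus charge. O9 is bonded to N7 alone and bears the formal minus charge. The other partner is `CN(C)[C:1]#[C:4]C`. A triple bond joins C1 and C4. C1 bears the dimethylamino group. C4 bears a methyl group.

As drawn, from left to right, this step is a 1,3-dipolar cycloaddition of a nitrone to an alkyne.

Now the product, `CC[C@H:3]1[N:7](C)[O:9][C:1](N(C)C)=[C:4]1C`. I walk round it: C3, N7, O9, C1, C4, and back to C3. That is a ring of five atoms. C3-C4 is a new bond. O9-C1 is a new bond. So two bonds form, and each joins one partner to the other. C3-N7 drops to a single bond. C4-C1 drops to a double bond. The ethyl group stays on C3, the methyl group on N7, the dimethylamino group on C1, and the methyl group on C4. The formal charges on N7 and O9 are gone from the drawing.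

That settles what changes. The energy and the timing along the path are still open, and I fix my terms for them now. What follows is electronic energy at B3LYP-D3(BJ)/def2-SVP in the gas phase, with each barrier counted from the complex of the two partners, wherever nothing else is named. Bond orders are Wiberg bond orders in the IAO basis and charges are IAO charges.

I keep my eyes on C3 and C4, and on O9 and C1. 24% of the way along the stretch of the path in which the bonds change, the electronic energy at B3LYP-D3(BJ)/def2-SVP in the gas phase lies 16.7 kcal/mol above the complex of the two partners; C3-C4 measures 2.18 Å (bond order 0.28), O9-C1 measures 2.56 Å (0.14).

Where does the transition state lie? The transition state comes at 32% of the stretch of the path in which the bonds change.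

Is that saddle point early or late by the forming bonds? Early or late is judged here by the bond orders: on average the two forming bonds have come 30% of their way at the transition state (early under 40%, late over 60%), which makes it early; the place on the way, in per cent of the stretch, is a second measure.

How high does it stand? The calculation gives a barrier of 17.6 kcal/mol in electronic energy above the complex of the two partners at B3LYP-D3(BJ)/def2-SVP in the gas phase. Beside it stands a barrier of 20.4 kcal/mol in electronic energy above the complex of the two partners at ωB97M-V/def2-TZVP//B3LYP-D3(BJ)/def2-SVP in the gas phase.

Now the shape of the profile. The path has a single stage.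

Do C3-C4 and O9-C1 change together, or one after the other? Along the path C3-C4 changes before O9-C1.

Which of the two has come further at the transition state? At the transition state, C3-C4 is further along than O9-C1.

I pin each bond down on the stretch. C3-C4 reaches half of its change at 37% of the stretch of the path in which the bonds change, and O9-C1 reaches half of its change at 66% of that stretch.

I go on along the path and return to C3-C4 and O9-C1. 98% of the way along the stretch of the path in which the bonds change, the electronic energy at B3LYP-D3(BJ)/def2-SVP in the gas phase lies 29.4 kcal/mol below the complex of the two partners; C3-C4 measures 1.53 Å (bond order 0.96), O9-C1 measures 1.47 Å (0.91). At 98% of that stretch the path is not yet at its end: the energy there lies 11.6 kcal/mol above the minimum at the product end of the path. The step as a whole carries a -41.0 kcal/mol reaction energy in electronic energy between the minima at the two ends of the path at B3LYP-D3(BJ)/def2-SVP in the gas phase.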